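Let us put the step on the board: `[cH:2]1[cH:8][n:3][n:6][cH:1][n:11]1.C=CC[CH:9]=[CH2:4]>>C=CC[C@@H:9]1[C@H:8]2[CH:2]=[N:11][C@H:1]([N:6]=[N:3]2)[CH2:4]1`.

Two bonds have to be made, C8-C9 and C1-C4. In the same step C9-C4 drops to a single bond, while N3-N6 and C2-N11 each rise to a double bond. In the six-membered ring of the left-hand molecule, C8-N3, N6-C1, C2-C8 and C1-N11 drop to single bonds. The step drawn here, read from left to right, is a Diels-Alder reaction of an azine with an alkene.

Let us read the structures slowly. C8 and C1 stand opposite each other in the six-membered ring, with N3 and N6 on one side between them and C2 and N11 on the other. C9 and C4 are the two alkene carbons that span this gap, and C9 carries a three-carbon chain ending in a double bond of its own, which stays as drawn. In the product, C1 and C8 are joined by three bridges of two atoms each: N6 and N3, N11 and C2, C4 and C9.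

What does it cost to reach the saddle point between these two sides? How far does that number differ from one level to another? And where does the product lie against the separated reactants?

The saddle point and the minima on both sides are optimised at B3LYP-D3(BJ)/def2-SVP, and each other level here is a single point on those geometries. The setting, unless another is named: electronic energy, B3LYP-D3(BJ)/def2-SVP, the gas phase; a barrier is measured from the separated molecules.

We start with the shifts and take the other two levels one at a time. Set against B3LYP-D3(BJ)/def2-SVP, M06-2X/def2-TZVP//B3LYP-D3(BJ)/def2-SVP raises the barrier, counted from the separated molecules, by 2.9 kcal/mol, both in electronic energy in the gas phase. Now the remaining level. Set against B3LYP-D3(BJ)/def2-SVP, ωB97X-D/def2-TZVP//B3LYP-D3(BJ)/def2-SVP raises the barrier, counted from the separated molecules, by 5.7 kcal/mol, both in electronic energy in the gas phase. With the shifts on the board, we can write down the barriers themselves. With the saddle point and the minima on both sides kept as optimised at B3LYP-D3(BJ)/def2-SVP, the barrier in electronic energy above the separated molecules in the gas phase comes to 15.5 kcal/mol at B3LYP-D3(BJ)/def2-SVP, 18.4 kcal/mol at M06-2X/def2-TZVP and 21.2 kcal/mol at ωB97X-D/def2-TZVP.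

Now we turn to the two ends of the path. The calculation places the step at a -17.2 kcal/mol reaction energy between the separate, relaxed molecules of the two sides, in electronic energy at B3LYP-D3(BJ)/def2-SVP in the gas phase. Next on the board goes a -18.1 kcal/mol reaction energy between the separate, relaxed molecules of the two sides, in electronic energy at M06-2X/def2-TZVP//B3LYP-D3(BJ)/def2-SVP in the gas phase. Beneath it we write a -18.1 kcal/mol reaction energy between the separate, relaxed molecules of the two sides, in electronic energy at ωB97X-D/def2-TZVP//B3LYP-D3(BJ)/def2-SVP in the gas phase.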